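`CCO[C@@H:7]([CH:1]=[CH2:6])[O:2][C:5](C(F)(F)F)=[NH:4]`

Let us start with what sits where on the board. C7 carries an ethoxy group and a hydrogen, and it is joined to O2 and to C1. C1 is double-bonded to the methylene end C6. On the far side of O2 stands C5, which carries the trifluoromethyl group and a double bond to N4, and N4 bears a hydrogen. Here is the step as drawn: `CCO[C@@H:7]([CH:1]=[CH2:6])[O:2][C:5](C(F)(F)F)=[NH:4]>>CCO/[CH:7]=[CH:1]/[CH2:6][NH:4][C:5](C(F)(F)F)=[O:2]`.

As drawn, from left to right, this step is a [3,3]-sigmatropic rearrangement of an allylic imidate to an amide (the Overman type).

Reading the two sides against each other, we see that N4-C6 forms and O2-C7 breaks. Around them, C5-O2 rises to a double bond and C7-C1 rises to a double bond, while N4-C5 drops to a single bond and C1-C6 drops to a single bond.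

What would we look for from the structures alone? The forecaster reasoned that the ethoxy group on C7 would stabilise positive character as O2-C7 lengthens. It concluded that O2-C7 would change earlier than N4-C6. The forecaster thought that the trifluoromethyl group would make N4 a poorer nucleophile and would also weaken the carbon-oxygen bond. It reasoned that these two groups together would lower the barrier. The forecaster argued that a strongly exothermic step would pull the transition state toward the reactant. It assumed that the advanced cleavage of O2-C7 would balance this pull and leave the transition state central. The path would run in one stage, with a single transition state and no intermediate.

Now we turn to the calculation, where the reacting atoms form a ring of six atoms, a chair at the transition state. For the energies we use this convention: the level is B3LYP-D3(BJ)/def2-SVP in the gas phase, the energies are given in electronic energy and a barrier is counted from the minimum at the reactant end of the path, unless something else is named. Charges are IAO charges and bond orders are Wiberg bond orders in the IAO basis.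

Let us keep our eyes on N4 and C6, and on O2 and C7, as we walk along the path. 26% of the way along the stretch of the path in which the bonds change, the electronic energy at B3LYP-D3(BJ)/def2-SVP in the gas phase lies 21.1 kcal/mol above the minimum at the reactant end of the path; N4-C6 measures 2.59 Å (bond order 0.09), O2-C7 measures 1.94 Å (0.39).

Where does the transition state lie? 42% of the stretch of the path in which the bonds change lies before the transition state.

How high does it stand? The calculation gives a barrier of 27.7 kcal/mol above the minimum at the reactant end of the path, in electronic energy at ωB97M-V/def2-TZVP//B3LYP-D3(BJ)/def2-SVP in the gas phase. The path's own energies come to a barrier of 22.6 kcal/mol above the minimum at the reactant end of the path, in electronic energy at B3LYP-D3(BJ)/def2-SVP in the gas phase. The blind forecast of 24.0 kcal/mol for the barrier in electronic energy above the minimum at the reactant end of the path at B3LYP-D3(BJ)/def2-SVP in the gas phase proved 1.4 kcal/mol too high, which counts as a hit.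

How far have the two bonds moved at the transition state? The blind forecast that the transition state would be central holds: at the transition state the two forming and breaking bonds stand, on average, at 46% of their change in bond order; under 40% counts as early and over 60% as late, so it is central; the per cent of the stretch measures something else, the place on the way.

And do N4-C6 and O2-C7 change together or one after the other? The blind forecast that O2-C7 would change before N4-C6 along the path holds: along the path N4-C6 lags behind O2-C7. In numbers, O2-C7 reaches half of its change at 25% of the stretch of the path in which the bonds change, and N4-C6 reaches half of its change at 63% of that stretch.

Does the path break into stages? The blind forecast that the path would run in one stage holds: along the path the bonds change in one stage.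

We look once more at N4-C6 and O2-C7, at the next point along the path. 50% of the way along the stretch of the path in which the bonds change, the electronic energy at B3LYP-D3(BJ)/def2-SVP in the gas phase lies 22.1 kcal/mol above the minimum at the reactant end of the path; N4-C6 measures 2.25 Å (bond order 0.30), O2-C7 measures 2.23 Å (0.17).

At 50% of that stretch the path is not yet at its end: the energy there lies 38.7 kcal/mol above the minimum at the product end of the path.

The step as a whole comes with a -16.6 kcal/mol reaction energy between the minima at the two ends of the path, in electronic energy at B3LYP-D3(BJ)/def2-SVP in the gas phase.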